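How close can somebody come to this step's barrier and transition state from the drawn structures alone?

The forecaster could see the structures, the bonds that change, the level and the medium. It could not see any number from the calculation: no energy, no length, no bond order. The reaction as drawn runs `[CH:5]#[N+:1][NH-:8].CCCC[C:2]#[CH:6]>>CCCC[c:2]1[nH:8][n:1][cH:5][cH:6]1`. As drawn, from left to right, this step is a 1,3-dipolar cycloaddition of a nitrile imine to an alkyne. Partner A is `[CH:5]#[N+:1][NH-:8]`, which bears N1, C5 and N8, and partner B is `[CH:6]#[C:2]CCCC`, which bears C2 and C6.

Read the structures first. C5 is joined to N1 and N1 to N8 in partner A. In partner B, C2 carries the butyl chain and C6 carries a hydrogen. Two bonds form, C5-C6 and N8-C2, and a five-membered ring closes through N1.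

The forecaster reasoned that C5 would be the more nucleophilic end of partner A. It thought that C6 would carry the larger coefficient in the empty orbital of the alkyne. The butyl chain on C2 was thought to hold N8-C2 back. The forecaster concluded that C5-C6 should be clearly shorter than N8-C2 at the transition state. The forecaster judged that a small and reactive dipole and a strongly exergonic ring closure should give a low electronic barrier. It expected an entropic penalty for joining two molecules to come on top of that in free energy. A free-energy barrier was then guessed from these two estimates. It also expected an early transition state, with the forming bonds still long.

Now to the calculation. The optimised structure of the saddle point comes with C5-C6 measuring 2.29 Å at the transition state. The forecast of 2.20 Å for C5-C6 proved 0.09 Å too short, which counts as a hit. For the nitrogen-carbon contact the calculation has N8-C2 measuring 2.48 Å. The forecast of 2.45 Å for N8-C2 proved 0.03 Å too short, which counts as a hit. In the product the ring shows C5-C6 measuring 1.42 Å at the product end of the path and N8-C2 measuring 1.36 Å.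

By bond order is meant the Wiberg bond order in the IAO basis, by charge the IAO charge, at B3LYP-D3(BJ)/def2-SVP. In the optimised saddle point the calculation finds C5-C6 with a bond order of 0.25 at the transition state and N8-C2 with a bond order of 0.18. Inside the partners one finds N1-N8 with a bond order of 1.50, C5-N1 with a bond order of 2.12 and C6-C2 with a bond order of 2.63. Along the path the bonds change in one stage. C5-C6 stands at 18% of its change in bond order at the transition state and N8-C2 stands at 14% of its change in bond order. On average the two forming bonds stand at 16% of their change in bond order. As for where the saddle point stands on the path, the blind forecast that the transition state would be early holds: this is an early transition state.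

On the orbitals of the two partners, the gap from the HOMO of partner A to the LUMO of partner B at B3LYP-D3(BJ)/def2-SVP, 7.5 eV, is larger than the gap from the HOMO of partner B to the LUMO of partner A at B3LYP-D3(BJ)/def2-SVP, 6.6 eV.

Energy is the remaining question. Energies are given in free energy (low modes after Grimme, 1 M) at ωB97M-V/def2-TZVP//B3LYP-D3(BJ)/def2-SVP in the gas phase and a barrier is counted from the separated molecules, unless something else is named. For the step as a whole the calculation has a reaction energy that comes to -93.0 kcal/mol in free energy (low modes after Grimme, 1 M) between the separate, relaxed molecules of the two sides at ωB97M-V/def2-TZVP//B3LYP-D3(BJ)/def2-SVP in the gas phase. For the electronic climb, the 10.5 kcal/mol of electronic energy to distort partner A, the 5.3 kcal/mol of electronic energy to distort partner B and the electronic interaction energy of -9.1 kcal/mol between them add up to the barrier of 6.7 kcal/mol in electronic energy above the separated molecules at B3LYP-D3(BJ)/def2-SVP in the gas phase. The next question is the climb in free energy. Keeping the structures of the saddle point and of the minima on both sides as B3LYP-D3(BJ)/def2-SVP gave them, the barrier in free energy (low modes after Grimme, 1 M) above the separated molecules in the gas phase is 17.2 kcal/mol at B3LYP-D3(BJ)/def2-SVP, 20.4 kcal/mol at B3LYP/6-31G(d), 20.1 kcal/mol at M06-2X/6-311+G(d,p), 18.3 kcal/mol at PBE0-D3(BJ)/def2-TZVP and 20.3 kcal/mol at ωB97M-V/def2-TZVP. The blind forecast of 22.0 kcal/mol for the barrier in free energy (low modes after Grimme, 1 M) above the separated molecules at ωB97M-V/def2-TZVP//B3LYP-D3(BJ)/def2-SVP in the gas phase proved 1.7 kcal/mol too high, which counts as a hit.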